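`[CH:2]#[N+:7][S-:3].CN(c1ccccc1)[C:8]#[N:6]`

Which bonds have to be made here, and between which labels? Look at C2, S3, N6, N7 and C8 in this reaction: `[CH:2]#[N+:7][S-:3].CN(c1ccccc1)[C:8]#[N:6]>>CN(c1ccccc1)[c:8]1[s:3][n:7][cH:2][n:6]1`. The step drawn here, read from left to right, is a 1,3-dipolar cycloaddition of a nitrile sulfide to a nitrile.

Start with the left-hand molecule, `[CH:2]#[N+:7][S-:3]`. What do you see? A chain of three heavy atoms: C2, N7, S3. C2 carries one hydrogen and a triple bond to N7. N7 bears the formal plus charge, and S3, at the other end of the chain, bears the formal minus charge. The two ends of the chain are C2 and S3, and those are the atoms that take new bonds.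

Now the partner, `CN([C:8]#[N:6])c1ccccc1`. The part of it that changes is the triple bond N6-C8. What sits on C8? A nitrogen with a methyl group and a phenyl ring. N6 is a terminal atom, with C8 as its one neighbour. The nitrogen on C8 has no label, and none of its bonds stands among those that change.

Which atom meets which? C2 meets N6, and S3 meets C8, so two bonds form: C2-N6 and S3-C8. And the two triple bonds? With the ring written in localised bonds, C2-N7 drops to a double bond and N6-C8 drops to a double bond. The product, `CN(c1ccccc1)[c:8]1[n:6][cH:2][n:7][s:3]1`, has a new five-membered ring. C2 keeps its hydrogen, C8 keeps its amine nitrogen and now bears S3 as well, and the formal charges of the chain are gone.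

Counted from the separated molecules: electronic energies, gas phase, geometries from B3LYP-D3(BJ)/def2-SVP throughout. At B3LYP-D3(BJ)/def2-SVP this step's barrier is 5.3 kcal/mol, at B3LYP-D3(BJ)/def2-TZVP 8.0 kcal/mol: a move by +2.7 kcal/mol. Eight of ten of the 32 steps of its class computed alike show a move between +2.3 kcal/mol and +3.4 kcal/mol, with a median of +3.0 kcal/mol: this step lies inside that span. In eight of ten or more of these steps the class's median, added to the barrier at B3LYP-D3(BJ)/def2-SVP, gave the barrier at B3LYP-D3(BJ)/def2-TZVP to within 0.7 kcal/mol: on a next step of the class computed alike allow for that much. For this step too the sum came within the allowance: 8.3 kcal/mol, 0.3 kcal/mol from its barrier at B3LYP-D3(BJ)/def2-TZVP; without the median added the miss is 2.7 kcal/mol; this step is itself among the 32 steps counted.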